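`C[C:1](=[O:5])[N:2](CC#N)[Si:9](C)(C)C`

Notes to self on this step. C1 carries a methyl group and is double-bonded to O5. N2 sits on C1 and bears two further groups: a cyanomethyl group and Si9, which has three methyl groups of its own. The reaction as drawn: `C[C:1](=[O:5])[N:2](CC#N)[Si:9](C)(C)C>>C/[C:1]([O:5][Si:9](C)(C)C)=[N:2]\CC#N`. The step drawn here, read from left to right, is a 1,3-shift of a silyl group from nitrogen to oxygen. Reading the two sides against each other, Si9-O5 forms and Si9-N2 breaks in the same step. N2-C1 rises to a double bond and C1-O5 drops to a single bond. The cyanomethyl group stays on N2 and the methyl group stays on C1 on both sides of the drawing.

From the structures alone one would expect silicon to stand between nitrogen and oxygen at the transition state. The forecaster reasoned that silicon could expand its coordination, so bond making and bond breaking at Si9 should happen together. The path should then pass a single transition state in one continuous stage, with no intermediate on the way. The forecaster thought that the overall change would be roughly level or slightly uphill, so the transition state should lie near the middle of the path. The forecaster argued that the cyanomethyl group would pull electron density away from N2 and ease the stretching of Si9-N2. It also expected a real cost from the tight geometry at silicon. From that balance a figure for the barrier was expected.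

Now the path itself, from the reactant end. Unless the sentence names something else, read every energy as electronic energy at B3LYP-D3(BJ)/def2-SVP in the gas phase and every barrier as measured from the minimum at the reactant end of the path. By bond order is meant the Wiberg bond order in the IAO basis, by charge the IAO charge. Start at Si9 and its distances to O5 and N2: once 2% of the stretch of the path in which the bonds change lies behind, the electronic energy at B3LYP-D3(BJ)/def2-SVP in the gas phase has come to 7.5 kcal/mol above the minimum at the reactant end of the path; Si9-O5 measures 2.56 Å (bond order 0.08), Si9-N2 measures 1.86 Å (0.70).

Where does the transition state lie? The transition state comes at 46% of the stretch of the path in which the bonds change. How do Si9-O5 and Si9-N2 stand at that spot? Once 46% of the stretch of the path in which the bonds change lies behind, the electronic energy at B3LYP-D3(BJ)/def2-SVP in the gas phase has come to 18.7 kcal/mol above the minimum at the reactant end of the path; Si9-O5 measures 1.99 Å (bond order 0.41), Si9-N2 measures 2.08 Å (0.42). On its place along the path, the blind forecast that the transition state would be central holds: early or late is judged here by the bond orders: on average the two forming and breaking bonds have come 51% of their way at the transition state (early under 40%, late over 60%), which makes it central; the place on the way, in per cent of the stretch, is a second measure.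

Do the two bonds at Si9 change together or one after the other? Si9-O5 is half changed at 40% of the stretch of the path in which the bonds change, and Si9-N2 is half changed at 50% of that stretch. The blind forecast that the two bonds would change together along the path has the numbers leaning against it: they put Si9-O5 ahead, though not by enough on every measure for a firm call.

Next, the height of the climb to that saddle point. Computed, the climb comes out as a 16.4 kcal/mol barrier at ωB97M-V/def2-TZVP//B3LYP-D3(BJ)/def2-SVP in the gas phase, in electronic energy, above the minimum at the reactant end of the path. The path's own profile has an 18.7 kcal/mol barrier at B3LYP-D3(BJ)/def2-SVP in the gas phase, in electronic energy, above the minimum at the reactant end of the path. The blind forecast of 25.0 kcal/mol for the barrier in electronic energy above the minimum at the reactant end of the path at B3LYP-D3(BJ)/def2-SVP in the gas phase proved 6.3 kcal/mol too high. As for the shape of the profile, the blind forecast that the path would run in one stage holds: the path has a single stage.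

Then Si9-O5 and Si9-N2 once more, beyond the saddle point: once 75% of the stretch of the path in which the bonds change lies behind, the electronic energy at B3LYP-D3(BJ)/def2-SVP in the gas phase has come to 13.9 kcal/mol above the minimum at the reactant end of the path; Si9-O5 measures 1.82 Å (bond order 0.60), Si9-N2 measures 2.39 Å (0.18). The path goes on beyond the point at 75% of that stretch: the energy there is still 10.1 kcal/mol above the minimum at the product end of the path. The calculation gives a 3.8 kcal/mol reaction energy at B3LYP-D3(BJ)/def2-SVP in the gas phase, in electronic energy, between the minima at the two ends of the path.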